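`COC[S@:2](C)=O.FC(F)(F)[C:1](=[O:9])[O:7][OH:4]`

The sulfur atom S2 of the sulfoxide carries a methyl group, a methoxymethyl group and its oxygen, and it is drawn as a stereocentre. In the peracid, C1 bears the trifluoromethyl group and the carbonyl oxygen O9, and O7 links C1 to O4, which holds H4. The reaction as drawn is `COC[S@:2](C)=O.FC(F)(F)[C:1](=[O:9])[O:7][OH:4]>>COC[S:2](C)(=O)=[O:4].FC(F)(F)[C:1]([OH:9])=[O:7]`.

Reading across, S2-O4 forms and O4-O7 breaks, while O4-H4 breaks and H4-O9 forms. In the drawing, O7-C1 rises to a double bond and C1-O9 drops to a single bond. In the sulfone, S2 carries O4 beside its first oxygen and both carbon groups; in the carboxylic acid, the former H4 stands on O9. As drawn, from left to right, this step is an oxidation of a sulfoxide to a sulfone by a peracid. The barrier is computed for the neutral sulfoxide and the neutral peracid in the gas phase, so it gives no rate, and this step alone does not show how a sulfoxide compares with its sulfide.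

How high is the saddle point between these two ends? What becomes of that figure as the kind of energy changes? And how does the end of the path stand against its start?

For all that comes, here the level is ωB97M-V/def2-TZVP//B3LYP-D3(BJ)/def2-SVP in the gas phase, energies are told in electronic energy and a barrier is measured from the separated molecules, save where something else is named. In these terms, the saddle point stands at a barrier of 11.3 kcal/mol in electronic energy above the separated molecules at ωB97M-V/def2-TZVP//B3LYP-D3(BJ)/def2-SVP in the gas phase.

Zero-point energy is the vibrational energy that a molecule keeps even at absolute zero. With that term, the calculation arrives at a barrier of 11.3 kcal/mol in electronic energy with zero-point energy above the separated molecules at ωB97M-V/def2-TZVP//B3LYP-D3(BJ)/def2-SVP in the gas phase. The barrier, counted from the separated molecules, moves by 0.0 kcal/mol when electronic energy with zero-point energy takes the place of electronic energy at B3LYP-D3(BJ)/def2-SVP in the gas phase: the two values count as about the same.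

Enthalpy is the next kind, and the saddle point has a barrier of 11.5 kcal/mol in enthalpy above the separated molecules at ωB97M-V/def2-TZVP//B3LYP-D3(BJ)/def2-SVP in the gas phase. The barrier, counted from the separated molecules, moves by 0.2 kcal/mol when enthalpy takes the place of electronic energy at B3LYP-D3(BJ)/def2-SVP in the gas phase: the two values count as about the same.

Free energy comes next, and its harmonic form gives a barrier of 22.0 kcal/mol in free energy (harmonic, 1 atm) above the separated molecules at ωB97M-V/def2-TZVP//B3LYP-D3(BJ)/def2-SVP in the gas phase. The barrier, counted from the separated molecules, rises by 10.7 kcal/mol when free energy (harmonic, 1 atm) takes the place of electronic energy at B3LYP-D3(BJ)/def2-SVP in the gas phase.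

The treatment of the low modes is the next choice, and it brings a barrier of 24.0 kcal/mol in free energy (low modes after Grimme, 1 atm) above the separated molecules at ωB97M-V/def2-TZVP//B3LYP-D3(BJ)/def2-SVP in the gas phase. The barrier, counted from the separated molecules, rises by 12.7 kcal/mol when free energy (low modes after Grimme, 1 atm) takes the place of electronic energy at B3LYP-D3(BJ)/def2-SVP in the gas phase.

The standard state is the last choice. The harmonic treatment then gives a barrier of 20.1 kcal/mol in free energy (harmonic, 1 M) above the separated molecules at ωB97M-V/def2-TZVP//B3LYP-D3(BJ)/def2-SVP in the gas phase. The barrier, counted from the separated molecules, rises by 8.8 kcal/mol when free energy (harmonic, 1 M) takes the place of electronic energy at B3LYP-D3(BJ)/def2-SVP in the gas phase. With the low modes after Grimme, the same saddle point has a barrier of 22.1 kcal/mol in free energy (low modes after Grimme, 1 M) above the separated molecules at ωB97M-V/def2-TZVP//B3LYP-D3(BJ)/def2-SVP in the gas phase. The barrier, counted from the separated molecules, rises by 10.8 kcal/mol when free energy (low modes after Grimme, 1 M) takes the place of electronic energy at B3LYP-D3(BJ)/def2-SVP in the gas phase.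

Where does the step lead, once the sulfone and the carboxylic acid stand at the end of the path?

The step reaches a reaction energy of -68.5 kcal/mol in electronic energy between the minima at the two ends of the path at B3LYP-D3(BJ)/def2-SVP in the gas phase.

The same step reaches a reaction energy of -82.7 kcal/mol in electronic energy between the minima at the two ends of the path at ωB97M-V/def2-TZVP//B3LYP-D3(BJ)/def2-SVP in the gas phase.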